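A: Take the groups in `C(c1ccccc1Cn1cc(COc2c(cccc2)[CH:6]=[O:5])nn1)#N.N1(c2ccccc2)[C:7]N2C(=N1)CCC2.CO>>c1cc(c(cc1)Cn1nnc(COc2c(cccc2)[C@H:6]([O-:5])[c:7]2n3CCCc3n[n+]2-c2ccccc2)c1)C#N.CO`. C6 is the aldehyde carbon, double-bonded to O5 and attached to a benzene ring that carries an ether oxygen at the ortho position. C7 is the carbene carbon of the phenyltriazolylidene, bonded to two ring nitrogens, one of which bears a phenyl group.

B: Which bonds change?

A: C6-C7 forms and C6-O5 becomes single. The product carries a negative charge on O5 and a positive charge on the ring nitrogen bearing the phenyl group. The step is an addition of an N-heterocyclic carbene to an aldehyde, with methanol beside the oxygen.

B: What would one expect from the structures alone?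

A: The forecaster was given the structures, the changing bonds, the method and what was asked, and no number. It reasoned that the main cost would be charge separation, which would be poorly rewarded in the gas phase. It expected the methanol hydroxyl to ease the growing negative charge on O5. The forecaster judged C7 a fairly weak nucleophile, because the extra ring nitrogen and the phenyl group on nitrogen should lower its lone-pair energy. It expected the ortho alkoxy group to deactivate the aldehyde somewhat and to raise the barrier.

B: And the transition state?

A: The forecaster reasoned that a marginally stable zwitterion in the gas phase should give a late transition state. It expected C6-C7 to be clearly longer than in the product, with methanol keeping it from being any shorter.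

B: What does the calculation say?

A: The source of the energies and structures is the neural network potential OrbMol v2. The potential imitates ωB97M-V/def2-TZVPD. Every electronic energy includes a correction from a small network trained on similar steps at the potential's target DFT level. Values are gas-phase electronic energy, measured from the path's first minimum; in that minimum the molecules lie together as one complex. The Wiberg bond orders are those of GFN2-xTB. The optimised transition state has C6-C7 of length 2.04 Å at the saddle point, beside C6-C7 of length 1.55 Å at the product end. The blind forecast of 2.00 Å for C6-C7 at the saddle proved 0.04 Å too short.

B: How far have the bonds changed there?

A: The saddle point shows a bond order of 0.39 for C6-C7 and a bond order of 1.55 for C6-O5.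

B: How high is it?

A: The climb comes out as a barrier of 5.7 kcal/mol. The blind forecast of 10.0 kcal/mol for the barrier lay 4.3 kcal/mol too high. Just one starting arrangement and conformer of the partners was followed.

B: And the energy of the product?

A: The calculation returns an energy change of -1.6 kcal/mol, from the first minimum to the last, where the products lie together as one complex. A hydrogen bond that is not drawn joins a hydroxyl hydrogen of the methanol to O5 at all three points.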